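`C1CC1[N+:9](=[CH2:6])[O-:3].CCC[C:7]#[N:1]>>CCC[C:7]1=[N:1][CH2:6][N:9](C2CC2)[O:3]1`

`CC[N+:9](=[CH2:6])[O-:3].CCC[C:7]#[N:1]>>CCC[C:7]1=[N:1][CH2:6][N:9](CC)[O:3]1`

Each of the two reactions drawn here, read from left to right, is a 1,3-dipolar cycloaddition of a nitrone to a cyano group.

The two structures differ at one place: the group on N9 of the nitrone is a cyclopropyl group in the cyclopropyl member and an ethyl group in the ethyl member. Each nitrone has a methylene end, C6, double-bonded to the positively charged N9, which also bears the negatively charged oxygen O3. The partner in both members is butanenitrile, a propyl chain ending in the cyano group with its carbon C7 and its nitrogen N1. Both reactions join the two molecules through the same two new bonds: C6-N1 forms between the methylene carbon and the cyano nitrogen, and O3-C7 forms between the oxygen and the cyano carbon. In the same step C6-N9 drops to a single bond and N1-C7 drops to a double bond. The varied group stands on N9, an atom bonded directly to C6 and O3, the two nitrone atoms that each receive a new bond. Each product is a neutral five-membered ring of O3, N9, C6, N1 and C7, with its double bond between N1 and C7. The propyl chain stands on C7, and N9 carries the cyclopropyl group in the cyclopropyl member and the ethyl group in the ethyl member.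

The numbers compared are electronic energies in the gas phase; a gap is called only where it is larger than 1.0 kcal/mol; for either member a barrier is the height above the separated molecules; one set of geometries, from B3LYP-D3(BJ)/def2-SVP, serves both levels. At B3LYP/def2-SVP the calculation gives 19.2 kcal/mol for the cyclopropyl member and 15.9 kcal/mol for the ethyl member; between the two lies a gap of 3.3 kcal/mol, the ethyl member being the lower. At B3LYP-D3(BJ)/def2-SVP the barrier is 13.6 kcal/mol for the cyclopropyl member and 10.6 kcal/mol for the ethyl member, a gap of 3.0 kcal/mol with the ethyl member as the lower. From B3LYP/def2-SVP to B3LYP-D3(BJ)/def2-SVP the cyclopropyl member's barrier moves by -5.6 kcal/mol and the ethyl member's by -5.3 kcal/mol; the gap, the ethyl member's barrier less the cyclopropyl member's, goes from -3.3 kcal/mol to -3.0 kcal/mol: a move of 0.3 kcal/mol. With 36 pairs of 31 reactions of this class counted, the same change of level moves a barrier by 6.1 kcal/mol in the median and a pair's gap by 0.4 kcal/mol, sizes without sign; eight of ten gaps move by 0.7 kcal/mol or less; of the 24 pairs whose gap is called at B3LYP/def2-SVP, the order is kept at B3LYP-D3(BJ)/def2-SVP by 23, turned round by none and too close to call for 1; this pair is one of those counted. Turning to a further pair of the class, the gap at B3LYP-D3(BJ)/def2-SVP is usually found within 0.7 kcal/mol of the gap at B3LYP/def2-SVP; against a gap's 0.4 kcal/mol, a barrier's own median move is 6.1 kcal/mol: twice as much or more; how true either level is lies outside these numbers. Here the gap moves by 0.3 kcal/mol and so lies within the 0.7 kcal/mol that eight of ten keep; the order of the two holds, with the ethyl member the lower at B3LYP/def2-SVP as at B3LYP-D3(BJ)/def2-SVP.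

How often such an estimate holds was counted on some computed cases of the class; for further cases it may hold less often.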